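Student: Which bonds change when this alcohol meets this imine, and what sits at the reacting atoms?

Tutor: Let us begin with the groups, which can be read straight off the drawing. In the alcohol `FC(F)(F)c1cccc([CH2:9][OH:4])c1`, C9 carries a benzene ring, the oxygen O4, the named hydrogen H9 and a second, unnamed hydrogen, and O4 carries H4. The same ring bears a trifluoromethyl group, meta to the ring carbon that holds C9. In the imine `C/[CH:2]=[N:5]/C`, C2 is joined by a double bond to N5, C2 carries a methyl group and one hydrogen, and N5 carries a methyl group and no hydrogen. The right side of the drawing holds the aldehyde `FC(F)(F)c1cccc([CH:9]=[O:4])c1` and the amine `C[CH2:2][NH:5]C`.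

The step drawn here, read from left to right, is an uncatalysed transfer of two hydrogens from an alcohol to an imine.

On the product side two bonds are new, H9-C2 and H4-N5, and two are gone, H9-C9 and O4-H4. The hydrogens start on neighbouring atoms of the alcohol and end on neighbouring atoms of the amine: H9 passes from carbon to carbon, and H4 passes from oxygen to nitrogen. C9-O4 rises to a double bond, and C2-N5 drops to a single bond. In the amine, N5 carries an ethyl group, whose methylene carbon is C2, a methyl group and H4. No atom in any of the four molecules carries a formal charge.

Both levels are run on one set of geometries, from B3LYP-D3(BJ)/def2-SVP; the energies are electronic, in the gas phase; each reaction energy is taken between the separate, relaxed molecules of the two sides. This step's reaction energy is -4.3 kcal/mol at M06-2X/def2-TZVP and -5.4 kcal/mol at ωB97M-V/def2-TZVP: the reaction energy shifts by -1.1 kcal/mol. For this class (168 counted steps), the shift has its median at -1.2 kcal/mol; -1.6 kcal/mol to -0.9 kcal/mol holds eight of ten; this step, one of those counted, lies inside that span. As to a further step of the class, the reaction energy at ωB97M-V/def2-TZVP is estimated as the one at M06-2X/def2-TZVP less 1.2 kcal/mol; 0.4 kcal/mol is the margin, that span's farthest reach from its median; such a margin covers the move from one level to the other and says nothing of the error left at the second. This step by the rule: -4.3 kcal/mol less 1.2 kcal/mol comes to -5.5 kcal/mol; at ωB97M-V/def2-TZVP the calculation gives -5.4 kcal/mol; the two values lie 0.1 kcal/mol apart, inside the margin.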